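Here is the reaction, and I want you to look straight away at the groups on and next to the reacting atoms: `C/[C:8](C(=[OH+])[CH:2]=[CH2:3])=[CH:1]\Cl>>C[C:8]1=C(O)[CH+:2][CH2:3][C@@H:1]1Cl`. The step drawn here, read from left to right, is a Nazarov cyclisation. What stands in the middle of the reactant? A carbon with a protonated carbonyl oxygen, and that oxygen carries the formal positive charge of the molecule. Two arms leave this oxygen-bearing carbon, and each arm holds a carbon-carbon double bond. On one side sits C2, bearing one hydrogen and double-bonded to C3, a methylene end with two hydrogens. On the other side sits C8, bearing a methyl group and double-bonded to C1. And what does C1 carry? One hydrogen and the chlorine atom. Now walk along the chain: C3, C2, the oxygen-bearing carbon, C8, C1. That makes five carbons, with C3 and C1 at its two ends. Which bonds change? C3-C1 forms and joins those two ends. C3-C2 drops to a single bond. C8-C1 drops to a single bond. What is new in the product? A five-membered ring of carbon atoms. C1 is a ring carbon with its hydrogen and chlorine, and as drawn it is a stereocentre. C3 is a ring methylene group bonded to C1 and C2. C2 bears one hydrogen and the formal positive charge. C8 bears the methyl group and is double-bonded to the oxygen-bearing carbon, whose oxygen is a hydroxyl group. Both barriers are electronic energies in the gas phase, counted from the reactant at its lowest located minimum, on geometries from B3LYP-D3(BJ)/def2-SVP. This step's barrier is 18.3 kcal/mol at B3LYP-D3(BJ)/def2-SVP and 18.2 kcal/mol at B3LYP-D3(BJ)/def2-TZVP: it moves by -0.1 kcal/mol. That move has a median of -0.4 kcal/mol in its class (130 steps computed alike) and runs from -1.5 kcal/mol to +0.2 kcal/mol in eight of ten: this step lies inside that span. A small median move, -0.4 kcal/mol: what counts on a next step of this class computed alike is the allowance, 1.1 kcal/mol around the barrier at B3LYP-D3(BJ)/def2-SVP with the median added: it held in eight of ten or more of these steps. For this step the sum is 17.9 kcal/mol and the barrier at B3LYP-D3(BJ)/def2-TZVP 18.2 kcal/mol: 0.3 kcal/mol apart, within the allowance; without the median added the miss is 0.1 kcal/mol; this step is one of the 130 steps counted.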